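Let us put the drawing on the board: `[CH:6]#[N+:3][O-:1].CSC1=CC(=O)[CH:9]=[CH:8]C1=O>>CSC1=CC(=O)[C@@H:9]2[CH:6]=[N:3][O:1][C@@H:8]2C1=O`. On the left stands a small chain of three heavy atoms. C6 carries one hydrogen and is joined to N3, and N3 is joined to O1, with the formal plus charge on N3 and the formal minus charge on O1. The partner on the right is a six-membered ring with two carbonyl groups. C8 and C9 share a double bond in that ring, and each of them has a carbonyl carbon as its neighbour. The methylthio group sits on the ring's other double bond, on the carbon next to the carbonyl beside C8, so C8 and C9 have different surroundings. Two bonds form, C6-C9 and O1-C8, while C9-C8 drops to a single bond and C6-N3 drops from a triple to a double bond. The product carries a new five-membered ring fused to the six-membered one.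

The step drawn here, read from left to right, is a 1,3-dipolar cycloaddition of a nitrile oxide to an alkene.

How high is the barrier of this step? From which starting point do we count it, and what happens to the number when we change the level? We need a convention: here the level is ωB97M-V/def2-TZVP//B3LYP-D3(BJ)/def2-SVP in the gas phase, energies are told in electronic energy and a barrier is measured from the separated molecules, save where something else is named. The saddle point then comes with a barrier of 11.0 kcal/mol in electronic energy above the separated molecules at ωB97M-V/def2-TZVP//B3LYP-D3(BJ)/def2-SVP in the gas phase.

The two partners also meet in a complex at the reactant end of the path, and that minimum is a starting point of its own. From there the same saddle point has a barrier of 16.1 kcal/mol in electronic energy above the complex of the two partners at ωB97M-V/def2-TZVP//B3LYP-D3(BJ)/def2-SVP in the gas phase.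

How far apart do the two starting points lie where the geometries were optimised? Counted from the complex of the two partners the barrier in electronic energy at B3LYP-D3(BJ)/def2-SVP in the gas phase is 6.6 kcal/mol higher than counted from the separated molecules. The depth of the complex is no sharp number here: in a double-zeta basis close partners borrow each other's basis functions, and that lowers both the complex and the transition state by a few kcal/mol against the separated molecules.

Now we keep the geometries and swap the method that prices them. Side by side, the barrier in electronic energy above the separated molecules in the gas phase, always with the saddle point and the minima on both sides as optimised at B3LYP-D3(BJ)/def2-SVP, comes to 6.5 kcal/mol at B3LYP-D3(BJ)/def2-SVP, 11.5 kcal/mol at M06-2X/6-311+G(d,p), 11.3 kcal/mol at ωB97X-D/6-311+G(d,p) and 11.0 kcal/mol at ωB97M-V/def2-TZVP. Taking the shifts one at a time, going from B3LYP-D3(BJ)/def2-SVP to M06-2X/6-311+G(d,p)//B3LYP-D3(BJ)/def2-SVP, in electronic energy in the gas phase, raises the barrier, counted from the separated molecules, by 5.0 kcal/mol. For the next method, going from B3LYP-D3(BJ)/def2-SVP to ωB97X-D/6-311+G(d,p)//B3LYP-D3(BJ)/def2-SVP, in electronic energy in the gas phase, raises the barrier, counted from the separated molecules, by 4.8 kcal/mol.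

Then we surround the molecules with a continuum. With the first model, going from the gas phase to a conductor-like polarizable continuum model of acetonitrile at B3LYP-D3(BJ)/def2-SVP, in electronic energy, raises the barrier, counted from the separated molecules, by 1.1 kcal/mol. With the second model of that solvent, going from the gas phase to the SMD (solvation model based on density) continuum model of acetonitrile at B3LYP-D3(BJ)/def2-SVP, in electronic energy, moves the barrier, counted from the separated molecules, by 0.7 kcal/mol: the two values count as about the same. We turn to the other solvent, where going from the gas phase to a conductor-like polarizable continuum model of toluene at B3LYP-D3(BJ)/def2-SVP, in electronic energy, moves the barrier, counted from the separated molecules, by 0.6 kcal/mol: the two values count as about the same. Its second model completes the set: going from the gas phase to the SMD (solvation model based on density) continuum model of toluene at B3LYP-D3(BJ)/def2-SVP, in electronic energy, moves the barrier, counted from the separated molecules, by 1.0 kcal/mol: the two values count as about the same.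

Where does the step lead?

The step has a reaction energy that comes to -36.2 kcal/mol in electronic energy between the minima at the two ends of the path at ωB97M-V/def2-TZVP//B3LYP-D3(BJ)/def2-SVP in the gas phase.

It also has a reaction energy that comes to -27.3 kcal/mol in electronic energy between the minima at the two ends of the path at B3LYP-D3(BJ)/def2-SVP in the gas phase.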